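`O=[C:7]=[C:1](F)F.CO[C:6]#[CH:4]>>CO[C:6]1=[CH:4][C:7](=O)[C:1]1(F)F`

`O=[C:7]=[C:1](F)F.CC(C)(C)[C:6]#[CH:4]>>CC(C)(C)[C:6]1=[CH:4][C:7](=O)[C:1]1(F)F`

The two reactions shown share their class: either one, taken from left to right as drawn, is a [2+2] cycloaddition of a ketene with an alkyne to a cyclobutenone.

In both the methoxy member and the tert-butyl member, the left-hand side holds the same ketene: C7 bears the oxygen and is double-bonded to C1, and C1 carries two fluorine atoms. Its partner on the left-hand side is a terminal alkyne, with the hydrogen on C4 and the varied group on C6. The right-hand side of each reaction is one molecule, a four-membered carbon ring with a ring ketone and a ring double bond. Two bonds are new on the right-hand side, the same two in both members: C1-C6 forms, and C7-C4 forms and closes the ring. C1-C7 drops to a single bond, and the triple bond C4-C6 is drawn as a double bond in the ring. No pair of atoms bonded on the left-hand side comes apart. The one group changed is the substituent on C6: a methoxy group, bound through its oxygen, in the methoxy member, and a tert-butyl group, bound through its central carbon, in the tert-butyl member. On each side of both reactions this group sits directly on C6, an atom whose bonds change; on the right-hand side, C6 is the ring carbon joined to C1 and double-bonded to C4.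

A difference of 1.0 kcal/mol or less is too close to call; above that, the lower reaction energy is the more negative or less positive one; neither kind of energy has structures of its own: structures and harmonic frequencies are those of B3LYP-D3(BJ)/def2-SVP; either member's reaction energy is a difference between the separate, relaxed molecules of the two sides: right-hand side less left-hand side; the four reaction energies are computed at B3LYP-D3(BJ)/def2-SVP for the gas phase; free energy is meant at 298.15 K, with each molecule as an ideal gas at 1 atm; two molecules end as one in both reactions: translation and rotation are given up for vibration, a loss of entropy that the free energy counts and the electronic energy does not.

For the reaction energy in electronic energy the calculation returns -86.3 kcal/mol for the methoxy member and -76.2 kcal/mol for the tert-butyl member: the methoxy member is lower in reaction energy by 10.1 kcal/mol.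

Taken in free energy, the reaction energy is -69.0 kcal/mol in the methoxy member's case and -59.6 kcal/mol in the tert-butyl member's: a difference of 9.4 kcal/mol, and the methoxy member lies lower.

Run the tert-butyl member's reaction forwards and the methoxy member's backwards, on paper: the energy of that exchange is the tert-butyl member's reaction energy less the methoxy member's.

On going from electronic energy to free energy the reaction energy of the methoxy member shifts by +17.3 kcal/mol, the one of the tert-butyl member by +16.6 kcal/mol; the difference reads +10.1 kcal/mol in electronic energy and +9.4 kcal/mol in free energy and so changes by 0.7 kcal/mol.

Within the class (83 counted pairs from 74 reactions), a reaction energy shifts by 15.9 kcal/mol in the median, a difference by 0.7 kcal/mol (sizes only); eight in ten differences change by 1.4 kcal/mol at most; a lower member is named in electronic energy in 77 pairs; in free energy that member stays lower in 70, gives way in none, and the call is too close in 7; this pair is one of the pairs counted for the class.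

On a further pair from this class, carry the difference in electronic energy over unchanged; eight times out of ten the difference in free energy lies within 1.4 kcal/mol of that; of the 77 ranked pairs the ranking survives in 70; a difference changes by 0.7 kcal/mol in the median, a reaction energy on its own shifts by 15.9 kcal/mol: at least twice as much; agreement between the two settings is counted; the accuracy of the harmonic treatment is a separate matter.

Held against that rule, this pair's difference changes by 0.7 kcal/mol, within the rule's 1.4 kcal/mol; the ranking is the same both times: the methoxy member lies lower in electronic energy and in free energy.

How often such an estimate holds was counted on some computed cases of the class; for further cases it may hold less often.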